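In `CC[CH:2]=[N+:8]=[N-:9].CC(C)[C:4]#[CH:5]>>CC[C@H:2]1[N:8]=[N:9][C:4](C(C)C)=[CH:5]1` two bonds have to be made, C2-C5 and N9-C4, and none is broken outright. The step drawn here, read from left to right, is a 1,3-dipolar cycloaddition of a diazo compound to an alkyne. One reactant is a diazo compound with a chain of three atoms, C2, N8 and N9: a double bond joins C2 to N8, another joins N8 to N9, and the formal charges are positive on N8 and negative on N9. C2 carries one hydrogen and an ethyl group. The other reactant is a terminal alkyne with a triple bond between C4 and C5; C5 carries one hydrogen and C4 an isopropyl group. The product is a single neutral molecule with a ring of five atoms, in the order C2, N8, N9, C4, C5, and both formal charges are gone. C2-N8 drops to a single bond, and C5-C4 is drawn double in the ring. The ring carbon C2 is now bonded to four different partners, namely its hydrogen, its ethyl group, N8 and C5, and the drawing gives it one configuration.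

The energies are electronic, in the gas phase; a reaction energy is the difference between the separate, relaxed molecules of the two sides; the geometries come from B3LYP-D3(BJ)/def2-SVP and stay the same at both levels. This step's reaction energy is -50.6 kcal/mol at B3LYP/def2-SVP and -57.7 kcal/mol at B3LYP-D3(BJ)/def2-SVP: a shift of -7.1 kcal/mol. Over 479 counted steps of this class, the shift has its median at -7.3 kcal/mol; -9.5 kcal/mol to -5.5 kcal/mol holds eight of ten; this step is among those counted and lies inside that span. With a further step of this class in hand, the estimate of the reaction energy at B3LYP-D3(BJ)/def2-SVP is the value at B3LYP/def2-SVP less 7.3 kcal/mol, give or take 2.2 kcal/mol (how far that span reaches from its median); the margin tells how well the one level can stand in for the other in this class, not how accurate either is. This step by the rule: -50.6 kcal/mol less 7.3 kcal/mol comes to -57.9 kcal/mol, where B3LYP-D3(BJ)/def2-SVP gives -57.7 kcal/mol; the difference, 0.2 kcal/mol, is inside the margin.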